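`N#C[C:2]1=[C:6](c2c(F)c(F)c(F)c(F)c2F)[C@@H:1]2O[C@H:8]1[CH:9]=[CH:4]2`

Two bonds have to break here, C1-C6 and C8-C2, and none is drawn as forming: `N#C[C:2]1=[C:6](c2c(F)c(F)c(F)c(F)c2F)[C@@H:1]2O[C@H:8]1[CH:9]=[CH:4]2>>N#C[C:2]#[C:6]c1c(F)c(F)c(F)c(F)c1F.o1[cH:1][cH:4][cH:9][cH:8]1`. As drawn, from left to right, this step is a retro-Diels-Alder loss of an alkyne from a 7-oxanorbornadiene to a furan.

Start with the drawing. C1 and C8 are the two bridgehead carbons, tied to each other through the ring oxygen. C2 carries the cyano group, C6 carries the pentafluorophenyl ring, and C2 and C6 share a double bond. C4 and C9 share the other double bond of the six-membered carbon ring. Once the two bonds are cut, C2-C6 rises to a triple bond, and that alkyne leaves with both groups on it. The other fragment closes up as the furan: C1-C4 rises to a double bond, C9-C8 rises to a double bond, and C4-C9 drops to a single bond.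

For someone planning to use this, the questions are plain. How high is the pass between the bicyclic compound and its two fragments? One saddle point can carry several numbers, so which one do I quote? Where does the count start?

Energies are given in electronic energy at ωB97M-V/def2-TZVP//B3LYP-D3(BJ)/def2-SVP in the gas phase, unless something else is named, and a barrier is counted from the reactant at its lowest located minimum. On that footing, the step faces a 38.8 kcal/mol barrier in electronic energy above the reactant at its lowest located minimum at ωB97M-V/def2-TZVP//B3LYP-D3(BJ)/def2-SVP in the gas phase.

Now for the other kinds of energy, one at a time. Next along comes a 36.6 kcal/mol barrier in electronic energy with zero-point energy above the reactant at its lowest located minimum at ωB97M-V/def2-TZVP//B3LYP-D3(BJ)/def2-SVP in the gas phase. Enthalpy is the next kind, and for it the step has a 37.2 kcal/mol barrier in enthalpy above the reactant at its lowest located minimum at ωB97M-V/def2-TZVP//B3LYP-D3(BJ)/def2-SVP in the gas phase.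

The free energy of activation is the gap in free energy between the saddle point and the starting material, the quantity that enters a rate constant. The calculation arrives at a 35.6 kcal/mol barrier in free energy (harmonic, 1 atm) above the reactant at its lowest located minimum at ωB97M-V/def2-TZVP//B3LYP-D3(BJ)/def2-SVP in the gas phase. A change in the treatment of the low modes brings a 35.9 kcal/mol barrier in free energy (low modes after Grimme, 1 atm) above the reactant at its lowest located minimum at ωB97M-V/def2-TZVP//B3LYP-D3(BJ)/def2-SVP in the gas phase. The standard state is the last thing to switch: the harmonic figure becomes a 35.6 kcal/mol barrier in free energy (harmonic, 1 M) above the reactant at its lowest located minimum at ωB97M-V/def2-TZVP//B3LYP-D3(BJ)/def2-SVP in the gas phase, and the low-mode figure becomes a 35.9 kcal/mol barrier in free energy (low modes after Grimme, 1 M) above the reactant at its lowest located minimum at ωB97M-V/def2-TZVP//B3LYP-D3(BJ)/def2-SVP in the gas phase.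

That leaves the starting point. One molecule goes in here, so the count starts from that one molecule. Taking the minimum at the reactant end of the path as the starting point, the step has a 38.8 kcal/mol barrier in electronic energy above the minimum at the reactant end of the path at ωB97M-V/def2-TZVP//B3LYP-D3(BJ)/def2-SVP in the gas phase.

And where does the step lead? The step shows a reaction energy of 8.7 kcal/mol in electronic energy between the minima at the two ends of the path at B3LYP-D3(BJ)/def2-SVP in the gas phase. The same step shows a reaction energy of 14.4 kcal/mol in electronic energy between the minima at the two ends of the path at ωB97M-V/def2-TZVP//B3LYP-D3(BJ)/def2-SVP in the gas phase.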